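Which bonds change between which atoms in the step `Fc1ccc(/[CH:4]=[CH:6]/[CH2:2][O:8][C:5](C(F)(F)F)=[NH:9])cc1>>Fc1ccc([C@@H:4]([NH:9][C:5](C(F)(F)F)=[O:8])[CH:6]=[CH2:2])cc1`, and how far and which way is its barrier corrected, with what margin for a further step of its class?

In the reactant `[NH:9]=[C:5]([O:8][CH2:2]/[CH:6]=[CH:4]/c1ccc(F)cc1)C(F)(F)F`, C4 carries a hydrogen and a phenyl ring with fluorine para to C4, and it is joined by a double bond to C6, which carries a hydrogen. C6 is bonded to the methylene carbon C2, and C2 is bonded to O8. O8 sits on C5, which carries a trifluoromethyl group and is joined by a double bond to N9, and N9 carries one hydrogen.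

The step drawn here, read from left to right, is a [3,3]-sigmatropic rearrangement of an allylic imidate to an amide (the Overman type).

The step joins the two ends of this chain of atoms: N9-C4 forms and O8-C2 breaks. C5-O8 rises to a double bond and N9-C5 drops to a single bond. C2-C6 rises to a double bond and C6-C4 drops to a single bond. At the saddle point the reacting atoms form a ring of six atoms, a chair. The product `[CH2:2]=[CH:6][C@H:4]([NH:9][C:5](=[O:8])C(F)(F)F)c1ccc(F)cc1` is an amide with O8 as its carbonyl oxygen and N9 as its nitrogen. C4 now bears four different groups, N9, the fluorophenyl ring, C6 and a hydrogen, and is drawn with one configuration. C6 and C2 make up a terminal vinyl group.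

The two barriers are taken from the reactant at its lowest located minimum; one level serves throughout, B3LYP-D3(BJ)/def2-SVP in the gas phase, for geometries and harmonic frequencies too; in this class one molecule passes through the saddle point. At absolute zero the vibrations still hold energy, the zero-point energy; its change up to the saddle point corrects the electronic barrier. For this step the calculation gives 30.7 kcal/mol in electronic energy and 29.2 kcal/mol with zero-point energy: its correction is -1.5 kcal/mol. Counted over 226 of the class's steps, the correction has a median of -1.2 kcal/mol; the middle four fifths reach from -1.7 kcal/mol to -0.9 kcal/mol; the step told here lies inside that range. The rule to carry over: electronic barrier less 1.2 kcal/mol gives the barrier with zero-point energy, within 0.5 kcal/mol for at least four in five counted steps. Here: 29.5 kcal/mol with the median correction, 29.2 kcal/mol by the calculation: 0.3 kcal/mol apart, inside the margin.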